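In `C[CH2:3][OH:7].c1cncc(C[CH:6]=[O:2])c1>>C[CH:3]=[O:7].c1cncc(C[CH2:6][OH:2])c1`, C3 of ethanol carries a methyl group, H3, a second hydrogen and O7, and O7 carries H7. C6 of the aldehyde carries one hydrogen, a double bond to O2 and a methylene group, and that methylene group is joined to a pyridine ring at the carbon separated from the ring nitrogen by one ring carbon. The step drawn here, read from left to right, is an uncatalysed transfer of two hydrogens from an alcohol to a carbonyl group. H3 passes from C3 to C6: H3-C3 breaks and H3-C6 forms. H7 passes from O7 to O2: O7-H7 breaks and H7-O2 forms. C3-O7 rises to a double bond, and C6-O2 drops to a single bond. The products are acetaldehyde, `C[CH:3]=[O:7]`, with C3 bearing the methyl group, a hydrogen and a double bond to O7, and the alcohol `[OH:2][CH2:6]Cc1cccnc1`, in which C6 bears two hydrogens, one of them the former H3, along with the methylene group and O2, and O2 bears the former H7. A barrier is counted from the separated molecules; barriers are told in electronic energy, at B3LYP-D3(BJ)/def2-SVP; no structure was relaxed in a solvent model: each such model acts on the gas-phase geometries as they are. This step's barrier stands at 20.0 kcal/mol in a conductor-like polarizable continuum model of acetonitrile and at 19.3 kcal/mol in the SMD (solvation model based on density) continuum model of acetonitrile, and the shift is -0.7 kcal/mol. Looking at all 249 counted steps of this class, the same change of model shifts the barrier by -0.8 kcal/mol in the median, and by -1.0 kcal/mol to -0.5 kcal/mol in eight of ten; this step belongs to those counted and lies within that span. Turning to a further step of this class, the barrier in the SMD model of acetonitrile is estimated as the one in the conductor-like model of acetonitrile less 0.8 kcal/mol; the margin on that is 0.3 kcal/mol (so far does the span reach from its median); that margin is on the change of model alone. For the step at hand, 20.0 kcal/mol less 0.8 kcal/mol gives 19.2 kcal/mol; the barrier computed in the SMD model of acetonitrile is 19.3 kcal/mol, and that leaves 0.1 kcal/mol, inside the margin; with nothing taken off the gap would be 0.7 kcal/mol. On the same geometries the more reliable ωB97M-V/def2-TZVP puts this step's gas-phase barrier 9.1 kcal/mol higher than B3LYP-D3(BJ)/def2-SVP does.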